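Bonds to make and break in `CC(=O)[N-:8][N+:6](C)=[CH2:7].Cl[C:9]#[CH:2]>>CC(=O)[N:8]1[N:6](C)[CH2:7][CH:2]=[C:9]1Cl`: C7-C2 forms, N8-C9 forms, C7-N6 drops to a single bond, and C2-C9 goes from a triple bond to a double bond. The step drawn here, read from left to right, is a 1,3-dipolar cycloaddition of an azomethine imine to an alkyne.

Now the partners, atom by atom, for when I come back to this. The left-hand molecule is `CC(=O)[N-:8][N+:6](C)=[CH2:7]`. Its carbon end, C7, is a methylene group: two hydrogens and a double bond to N6. N6 carries a methyl group and the formal plus charge. N8, bonded to N6, carries the formal minus charge and an acetyl group, so this reacting nitrogen sits right next to a carbonyl carbon. The reacting ends of this molecule are C7 and N8, at the two ends of the chain C7, N6, N8. N6 sits in the middle of that chain and gains no new bond.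

The other partner is `Cl[C:9]#[CH:2]`, chloroethyne, and there is very little to it. C9 carries the chlorine, C2 carries the one hydrogen, and a triple bond joins the two carbons.

Pairing the ends as drawn: the methylene carbon C7 meets C2, the hydrogen-bearing end of the alkyne, and the acetyl-bearing nitrogen N8 meets C9, the chlorine-bearing end.

The product is `CC(=O)[N:8]1[N:6](C)[CH2:7][CH:2]=[C:9]1Cl`. It holds a five-membered ring with two neighbouring nitrogens and one carbon-carbon double bond. Going round from N8, the ring runs through N6, C7, C2 and C9, and back to N8. The substituents stay where they were: the acetyl group on N8, the methyl group on N6, the chlorine on C9, the hydrogen on C2. C7 is now a ring methylene between N6 and C2, and C2-C9 is the ring double bond. The nitrogen-nitrogen bond is drawn single on both sides of the arrow. Both formal charges are gone in the product, and both nitrogens are drawn neutral. Every atom of both partners ends up in the one product molecule.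

How far a bond has come means the share that it has made of its change in Wiberg bond order between the path's two ends; energies are electronic, at B3LYP-D3(BJ)/def2-SVP, in the gas phase, counted from the complex of the two partners. 8.6 kcal/mol up to the saddle point, -63.4 kcal/mol from end to end of the path. The saddle point in numbers: C7-C2 2.27 Å (bond order 0.27) and N8-C9 2.40 Å (bond order 0.20). 23%: so far, on the mean, the two forming bonds have come at the saddle point; over 57 steps of the class, computed alike, the median is 24%, and the middle eight tenths run from 23% to 26%: this step lies at the lower edge of that span. Cut in two at their median reaction energy, -58.7 kcal/mol, these steps part so: the more downhill half has its saddle points at a median of 24%, the other half at 25%: in this class the two halves do not part clearly; this step is of the more downhill half. Three classes computed alike, in the order of their median reaction energies, each with that median and with the median of how far the bonds have come at its saddle points: this step's own class, 57 steps: -58.7 kcal/mol, 24%; 142 steps of the kind a loss of carbon dioxide from a beta-lactone ([2+2] cycloreversion to an alkene): -14.7 kcal/mol, 59%; 632 steps of the kind an electrocyclic ring opening of a cyclobutenone to a vinylketene: -1.5 kcal/mol, 59%.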